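For the step `C1c2c(cccc2)[C@H](NC(=O)[C@H](C)NC([C@H:1](O)c2cc(cc(c2)F)F)=O)C(N(N=1)C)=O.c12ccccc2C([N:7](C1=O)[O:3])=O>>C1=NN(C([C@@H](NC([C@@H](NC(=O)[C:1](O)c2cc(F)cc(F)c2)C)=O)c2c1cccc2)=O)C.c12ccccc2C(=O)[N:7]([OH:3])C1=O`, how high does the barrier lie, and how long are C1-H1 and H1-O3 at the transition state?

The forecaster reasoned that the oxygen radical O3 of the phthalimide oxyl would be electrophilic and would abstract H1 from C1. It reasoned that C1 would give a well stabilised radical because C1 carried a hydroxyl group, an amide carbonyl and a difluorophenyl ring. The forecaster expected the aryl ring to delocalise the spin, the hydroxyl lone pair to donate into the radical centre and the carbonyl to accept spin density. The forecaster concluded that C1-H1 should be considerably weaker than an ordinary benzylic bond. Polar effects were expected to work partly against this. The forecaster argued that the electrophilic oxyl would prefer a hydridic hydrogen. It reasoned that the two ring fluorines and the amide carbonyl would reduce electron density at C1, while the hydroxyl lone pair would restore some of it. Aligning the ring and the lone pair with the breaking bond should also cost some energy. The forecaster guessed a free energy barrier from these points. For the transition state the forecaster pictured the hydrogen close to the centre between C1 and O3 and slightly nearer carbon. It guessed a length for each of the two bonds from that picture.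

As drawn, the step is a hydrogen atom transfer to the phthalimide N-oxyl radical.

Barriers count from the complex of both partners, in gas-phase free energy (1 atm, 298 K, Grimme's treatment of low modes).

The origin of the geometries and energies is the neural network potential OrbMol v2. The potential approximates ωB97M-V with def2-TZVPD. Electronic energies were corrected by a small network trained on like steps at the potential's target DFT level.

The step carries an energy change of -3.7 kcal/mol between the path's two minima, with the products together as one complex. The computation yields a barrier of 16.6 kcal/mol. The blind forecast of 10.0 kcal/mol for the barrier lies 6.6 kcal/mol under the calculated value. Just one starting arrangement and conformer of the partners was followed.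

N7-O3 enters as well, with N7-O3 at 1.25 Å at the path's reactant end, N7-O3 measuring 1.32 Å in the transition structure and N7-O3 measuring 1.36 Å at the product end.

C1-H1 breaks and H1-O3 forms in this step. For the breaking bond the optimised structures have a C1-H1 distance of 1.10 Å at the path's reactant end and C1-H1 measuring 1.30 Å at the saddle. The guess of 1.26 Å for C1-H1 is 0.04 Å shorter than the calculated value. The forming bond shows an H1-O3 distance of 0.98 Å at the path's product end and H1-O3 measuring 1.26 Å at the saddle. The forecast of 1.30 Å for H1-O3 is 0.04 Å longer than the calculated value. A hydrogen bond that is not drawn joins the former H1 to a carbonyl oxygen (two bonds from C1) at the end. A hydrogen bond that is not drawn joins a hydroxyl hydrogen that stays on its atom to a carbonyl oxygen (two bonds from N7) at all three points. The correction enters the electronic energy only, and the thermal terms are the potential's own.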